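The bonds to be made and broken are read off the labelled atoms of `C/[N:9]=[C:7](\C)[CH-:1][N+:5]#[C:6]c1ccccc1F>>C[n:9]1[c:7](C)[cH:1][n:5][c:6]1-c1ccccc1F`. The step drawn here, read from left to right, is a ring closure of a C-imidoyl nitrile ylide to an imidazole. C6-N9 is the one new bond, and no pair of atoms bonded in the reactant comes apart. The reactant is an open chain, neutral overall, with formal charges on neighbouring atoms: minus on C1, which carries one hydrogen, and plus on N5. N5 is joined to C6 by a triple bond. C6 carries a phenyl ring with a fluorine on the carbon ortho to the point of attachment. At the other end of the chain, N9 bears a methyl group and is double-bonded to C7, and C7 bears a second methyl group and is bonded to C1. The product is an imidazole, a five-membered ring of N9, C7, C1, N5 and C6 with no formal charges. Drawn with localised bonds, C7-N9 drops to a single bond and C1-C7 rises to a double bond, while C6-N5 is a double bond in place of the triple bond. N5 carries no substituent in the product, and N9 is the ring nitrogen with three bonds to carbon. The barriers told here are electronic energies, all at B3LYP-D3(BJ)/def2-SVP; the structures are the gas-phase ones throughout, and a solvent model is laid on them in single-point calculations; every barrier is taken from the reactant at its lowest located minimum. This step has a barrier of 1.8 kcal/mol in the gas phase and one of 3.0 kcal/mol in a conductor-like polarizable continuum model of toluene, and the shift is +1.2 kcal/mol. In the class as counted, 64 steps, this change of medium moves the barrier by +0.5 kcal/mol in the median; +0.2 kcal/mol to +0.8 kcal/mol covers eight of ten steps; this step belongs to those counted and lies above that span. Should a further step of the class come up, its barrier in the gas phase plus 0.5 kcal/mol stands for the one in the conductor-like model of toluene; the margin that goes with the estimate is 0.3 kcal/mol, the span's greatest distance from the median; the margin is on the shift alone, not on how true the continuum model is; at 0.3 kcal/mol the margin is over half of the median's 0.5 kcal/mol: the rule says which way the barrier shifts rather than how far. For the step at hand, 1.8 kcal/mol plus 0.5 kcal/mol gives 2.3 kcal/mol; computed in the conductor-like model of toluene, the barrier is 3.0 kcal/mol; the gap, 0.7 kcal/mol, lies outside the margin; without the 0.5 kcal/mol of the rule the gap is 1.2 kcal/mol.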